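`[Cl:1][C:7][Cl:5].CC[C:2]#[CH:9]`

Start at the reacting atoms. C7 in `[Cl:1][C:7][Cl:5]` carries two chlorines, Cl1 and Cl5, and has only those two bonds as drawn. The second molecule, `CC[C:2]#[CH:9]`, is a terminal alkyne: C2 carries an ethyl group, C9 carries a single hydrogen, and a triple bond joins the two carbons, so its two ends are unlike. Drawn as one line, the step is `[Cl:1][C:7][Cl:5].CC[C:2]#[CH:9]>>CC[C:2]1=[CH:9][C@:7]1([Cl:1])[Cl:5]`. As drawn, from left to right, this step is an addition of a singlet carbene to an alkyne (a cyclopropene forms). The right side is one molecule, `CC[C:2]1=[CH:9][C@:7]1([Cl:1])[Cl:5]`, with a three-membered ring that contains a double bond. Two new bonds appear on that side, C7-C9 and C7-C2, and both start from the same carbon, which has four bonds in the product. Each alkyne carbon takes one of these new bonds. C9-C2, drawn triple on the left, is drawn double on the right. No bond breaks in the drawing, and no atom is lost between the two sides. In this class two molecules become one; a single level serves throughout, B3LYP-D3(BJ)/def2-SVP in the gas phase, for geometries and harmonic frequencies too; a reaction energy here is the product side's energy less the reactant side's, taken between the separate, relaxed molecules of the two sides. A correction of +3.7 kcal/mol leads from this step's reaction energy of -72.4 kcal/mol in electronic energy to -68.7 kcal/mol with zero-point energy. Zero-point energy is what vibrations hold even at absolute zero; where two molecules join, part of their translation and rotation turns into new vibrations, which add to the product side's zero-point energy. Across all classes, over 22,029 computed steps in which two molecules become one (none larger than 28 non-hydrogen atoms), the corrections have their median at +4.5 kcal/mol; +3.4 kcal/mol to +5.6 kcal/mol holds four in five; a step of an unknown class can go by this: add 4.5 kcal/mol to its electronic reaction energy, give or take 1.1 kcal/mol. That count is mostly of cycloadditions, though, and a whole class of any kind can lie outside its margin. Narrowed to this class (239 counted steps) the median correction is +3.7 kcal/mol and four in five fall between +3.4 kcal/mol and +3.9 kcal/mol; the step told here stands inside that range. Knowing the class sharpens the estimate: add 3.7 kcal/mol to the electronic reaction energy of a further step to reach the one with zero-point energy, margin 0.3 kcal/mol, that range's farthest reach from its median; a margin here is on the correction alone, not on the reaction energy's own accuracy. Worked on this step, the rule by the count of molecules gives -67.9 kcal/mol; computed: -68.7 kcal/mol; 0.8 kcal/mol apart, inside the count's margin of 1.1 kcal/mol. The class's rule on this step: -72.4 kcal/mol plus 3.7 kcal/mol gives -68.7 kcal/mol, which is the computed value to the tenth; here the class's rule comes nearer.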